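Bonds first, straight from the step: `[Pd:1](<-[C:6]1N(C=CN1c1c(cccc1C(C)C)C(C)C)c1c(C(C)C)cccc1C(C)C)([Cl:5])[CH2:2][CH2:3]c1cccc(c1-c1c(nc2nc(ncc2c1)C(F)(F)F)N)Cl>>[PdH:1]<-1([Cl:5])(<-[CH2:2]=[CH:3]1c1c(-c2cc3cnc(C(F)(F)F)nc3nc2N)c(Cl)ccc1)<-[C:6]1N(c2c(C(C)C)cccc2C(C)C)C=CN1c1c(C(C)C)cccc1C(C)C`

In the drawing Pd1-H3 forms while C3-H3 breaks; C3 joins Pd1 as part of the bound alkene. The change drawn is a beta-hydride elimination at palladium. An arrow in the drawing shows a ligand atom that lends electrons to the metal, and arrows from neighbouring carbons stand together for one side-on hold. OrbMol v2 (a neural network potential) supplied the geometries and energies. At the start Pd1 holds a bis(diisopropylphenyl) imidazolylidene carbene and chloride. The drawing omits it, but at the start H3 and C3 are already held by Pd1, an agostic contact. At the start C2 stands across Pd1 from C6, at the end the former H3 from Cl5, and no rearranged form was computed. Keep the labels in view for the rest: C2 is the methylene on Pd1, C3 is the next carbon along, and H3 sits on C3. C3 also carries a benzene ring; the ring position next to it holds a fused bicyclic heteroaryl with an amino group and a trifluoromethyl group, and the position beyond that holds chlorine.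

The forecaster worked blind, with the drawing, the kind of step and a note on the starting form, and no number. It read the start as a T-shaped neutral palladium alkyl with the reorganisation mostly done and an open site at hand, so it thought H3 only had to stretch and slide across to Pd1, over a low barrier. It took chloride opposite the incoming hydrogen as a help to the new metal-hydrogen bond, and the carbene opposite C2 as a weakening of the palladium-carbon bond, easing release toward the olefin. It judged that the electron-poor aryl on benzylic C3 helped the hydride leave (probably a mistake, as electron withdrawal there usually hinders hydride loss), while the crowded ring twisted the new styrene-like olefin and kept it from gripping the metal tightly beside the large carbene. Trading a carbon-hydrogen bond and the agostic contact for a metal-hydride and a held olefin looked mildly uphill to it. It therefore pictured a late saddle, only slightly above the product, with the palladium-hydrogen bond almost formed and the carbon-hydrogen bond well stretched.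

Time to open the calculation and score that picture. OrbMol v2 aims to copy ωB97M-V/def2-TZVPD, and a small network trained at this level on similar steps corrected its electronic energies. Energies first, then the atoms. Counting starts at the first minimum, in gas-phase electronic energy. The calculation finds a saddle point 1.5 kcal/mol above the start. The barrier is that of one initial conformer. The guess for the barrier, 6.0 kcal/mol, turned out 4.5 kcal/mol too high. The end lies 2.4 kcal/mol below the start. The guess for the end minus the start, 4.0 kcal/mol, came out 6.4 kcal/mol too high. Two caveats go in the margin here. In one direction, forward or back, the barrier is near the error of the method. Zero-point energy is left out of the electronic energies, and a hydrogen moves in this step.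

On to the moving hydrogen, the part worth watching. C3-H3 is 1.23 Å in the starting form and 1.62 Å at the top of the barrier. On C3-H3 at the saddle point the forecaster said 1.45 Å, which is 0.17 Å too short. Pd1-H3 moves from 1.55 Å at the top of the barrier to 1.53 Å in the final form. The forecast of 1.60 Å for Pd1-H3 in the transition structure ended up 0.05 Å too long. Then the carbons that stay on the metal. In the starting form Pd1-C3 is 2.26 Å, at the top of the barrier 2.23 Å. Pd1-C2 goes from 2.01 Å in the starting form to 2.12 Å at the top of the barrier and to 2.27 Å in the final form. C2-C3 is 1.48 Å in the starting form, 1.41 Å at the top of the barrier and 1.36 Å in the final form. Last, the other ligands and the angle at the metal. Pd1-C6 runs from 2.09 Å through 2.04 Å at the top of the barrier to 1.99 Å. Pd1-Cl5 is 2.32 Å in the starting form, 2.37 Å at the top of the barrier and 2.41 Å in the final form. The angle C6-Pd1-H3 is 88° at the top of the barrier and 81° in the final form.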